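`C[C:8](C)=[NH:2].C=C[CH:5]([CH:1]=O)[NH2:4]`

Two bonds have to form, C8-C1 and N2-H4, and two have to break, C1-C5 and H4-N4. That is what the drawn structures demand of `C[C:8](C)=[NH:2]` and `C=C[CH:5]([CH:1]=O)[NH2:4]` if they are to give `[H]/[N:4]=[CH:5]/C=C` and `C[C:8](C)([NH2:2])[CH:1]=O`. In the reactants C8 carries two methyl groups and is doubly bonded to N2. C5 carries a vinyl group, the aldehyde carbon C1 and the amino nitrogen N4, which holds H4. In the products the aldehyde group sits on C8, the former H4 sits on N2, C8 is singly bonded to N2, and C5 is doubly bonded to N4. The six reacting atoms form a ring of six at the saddle point. What has to be known next is whose numbers are to be trusted, and for what.

The RGD1 data set gives the saddle point and the energies: electronic energies at B3LYP-D3/TZVP in the gas phase, each side as the set optimised it, each molecule on its own. Ours, on the set's geometries, are the bond orders (Wiberg, IAO basis) and the IAO charges, at B3LYP-D3(BJ)/def2-SVP. The set assigned the saddle point to this reaction with a trained classifier, and it reports no path followed from it at a DFT level.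

How long are the four bonds in that ring? The optimised saddle point has C8-C1 at 2.41 Å and N2-H4 at 1.10 Å and C1-C5 at 2.04 Å and H4-N4 at 1.60 Å at the transition state. Distances alone say nothing on shares, so how much of its change has each bond made? For the hydrogen: N2-H4 has made 73% of its change in bond order, and H4-N4 has made 76% of its change in bond order. For the aldehyde carbon: C8-C1 has made 25% of its change in bond order, and C1-C5 has made 55% of its change in bond order. How do the hydrogen and the carbon sides of the ring compare? On the two new bonds, at the transition state, C8-C1 is less advanced than N2-H4. And the two breaking bonds? At the transition state, H4-N4 is further along than C1-C5. And what of the aldehyde carbon between its old and its new neighbour? There, C1-C5 is further along than C8-C1 at the transition state. How even is the whole ring? The bond orders yield a synchronicity of 0.80 at the transition state, and on average the four forming and breaking bonds stand at 57% of their change in bond order at the transition state. Which side does this structure look like? By that measure the saddle point is central.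

How high does this ring stand? The calculation finds a barrier above the separate reactants that comes to 50.4 kcal/mol. How do the two sides compare? Between them lies a reaction energy of 0.1 kcal/mol. And the way back? For the back reaction the data give a reverse barrier above the separate products that comes to 50.3 kcal/mol. A second calculation, at the more reliable ωB97M-V/def2-TZVP//B3LYP-D3(BJ)/def2-SVP and with each molecule at its lowest located minimum, gives this step a forward barrier of 60.4 kcal/mol.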